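The forecaster had the structures and the bonds that change in front of it, and it saw no number from the calculation. We put the step on the board just as it saw it: `CO/[CH:10]=[CH:5]/[CH:9]=[CH:1]\[CH:3]=[CH:8]/[CH2:11]C>>CO[CH2:10]\[CH:5]=[CH:9]/[CH:1]=[CH:3]\[CH:8]=[CH:11]/C`. The step drawn here, read from left to right, is a [1,7]-sigmatropic hydrogen shift.

Let us read the drawing slowly before anyone reaches for an energy. Walking along the labels we pass C10, C5, C9, C1, C3, C8 and C11, seven carbons in a row. C10 carries the methoxy group. C11, at the far end of the chain, carries a methyl group and also H11, the atom that travels. H11-C11 breaks and H11-C10 forms. In the drawing, C5-C10, C1-C9 and C8-C3 drop to single bonds, while C9-C5, C3-C1 and C11-C8 rise to double bonds.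

Now we follow the forecaster from those structures toward a transition state. The forecaster expected a concerted shift through a cyclic transition state. It reasoned that H11 would stand almost symmetrically between C11 and C10, so the transition state should be central. Both partial bonds to H11 should be stretched. The forecaster argued that moving H11 onto C10 would give up the conjugation of the methoxy group with the triene and leave the product slightly disfavoured. The forecaster concluded that H11-C10 should be a little longer than H11-C11 at the transition state. The forecaster judged that the barrier should be that of an allowed cyclic shift with an extra cost for coiling the chain.

So much for the reasoning from the drawing, and we turn to the calculation. The path runs in one stage, and the saddle point carries a single imaginary frequency of 1371i cm-1.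

Energies come next, and we fix the convention on the board. Barriers are counted from the reactant at its lowest located minimum; unless something else is named they are given in free energy (harmonic, 1 M), in the gas phase, at ωB97M-V/def2-TZVP//B3LYP-D3(BJ)/def2-SVP. For the two ends of the step we write down a reaction energy of 6.7 kcal/mol in free energy (harmonic, 1 M) between the separate, relaxed molecules of the two sides at ωB97M-V/def2-TZVP//B3LYP-D3(BJ)/def2-SVP in the gas phase. For the climb itself the calculation gives a barrier in free energy (harmonic, 1 M) above the reactant at its lowest located minimum at ωB97M-V/def2-TZVP//B3LYP-D3(BJ)/def2-SVP in the gas phase that comes to 31.2 kcal/mol. The blind forecast of 24.0 kcal/mol for the barrier in free energy (harmonic, 1 M) above the reactant at its lowest located minimum at ωB97M-V/def2-TZVP//B3LYP-D3(BJ)/def2-SVP in the gas phase was 7.2 kcal/mol too low.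

Let us look at the travelling atom and its two carbons. On the side it leaves, the optimised structure has H11-C11 at 1.11 Å at the reactant end of the path, against H11-C11 at 1.38 Å at the transition state. The forecast of 1.40 Å for H11-C11 was 0.02 Å too long, which counts as a hit. On the side it reaches, we set H11-C10 at 1.11 Å at the product end of the path against H11-C10 at 1.36 Å at the transition state. The forecast of 1.47 Å for H11-C10 was 0.11 Å too long. H11-C10 at the transition state, 1.36 Å, and H11-C11, 1.38 Å, are about the same.

Lengths take us only part of the way, so we bring in the electronic measures, and the charges are IAO charges and the bond orders are of Wiberg's kind, in the IAO basis, at B3LYP-D3(BJ)/def2-SVP. We write the charges in pairs, atom by atom. H11 appears as H11 with a charge of 0.12 e at the reactant end of the path, beside H11 with a charge of 0.13 e at the transition state. The calculation then places C11 with a charge of -0.23 e at the reactant end of the path, beside C11 with a charge of -0.17 e at the transition state. At the other end of the chain we note C10 with a charge of 0.08 e at the reactant end of the path, beside C10 with a charge of 0.02 e at the transition state.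

What do the bonds of the chain look like at the saddle point? Along the carbons we find a bond order of 1.31 for C11-C8, a bond order of 1.39 for C3-C1 and a bond order of 1.45 for C9-C5. Beside them we write a bond order of 1.48 for C8-C3, a bond order of 1.43 for C1-C9 and a bond order of 1.29 for C5-C10.

Back to the travelling atom, where the saddle point has a bond order of 0.44 for H11-C11 and a bond order of 0.46 for H11-C10. H11-C11 stands at 53% of its change in bond order, and H11-C10 stands at 50% of its change in bond order. On average the two forming and breaking bonds stand at 51% of their change in bond order. H11-C11 and H11-C10 are about equally far along at the transition state. The motion across the saddle tells us something too: of the stretching of the two forming and breaking bonds in the imaginary mode, H11-C11 makes up 51%.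

Where, then, does the saddle point sit between the two ends of the step? The blind forecast that the transition state would be central holds: the saddle point is central.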